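A: Read the reactant `C[C@@H:9]([O:3]O)[C@H:7](O)[C:1](N)=O` as drawn. C9 carries a methyl group and the hydroperoxy group, bonded through O3. Its neighbour C7 carries a hydroxyl group and the carboxamide carbon C1.

B: And the products?

A: An enol, `C/[CH:9]=[CH:7]\O`, and `N[C:1](=O)[O:3]O`. So C1-O3 forms, C7-C1 breaks and C9-O3 breaks. C7-C9 rises to a double bond.

B: The reacting atoms C1, C7, C9 and O3 then form a ring of four atoms at the transition state. No hydrogen changes place. What would one say from the structures alone?

A: A forecaster reasoned that a four-membered arrangement of this kind should cost a great deal of energy. It thought that the hydroxyl group, the methyl group and the electrophilic carbonyl carbon would each take something off that cost. On geometry, the forecaster expected C7-C1 to be stretched considerably so that the acyl carbon could move over. It expected the C1-O3 contact to be long, and it inferred that this separation would amount to a small fraction of a bond. The forecaster concluded that the C7-C1 cleavage would be further along than the C1-O3 formation at the saddle point.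

B: Then to the calculation.

The saddle point and the energies are the RGD1 data set's: electronic energies at B3LYP-D3/TZVP in the gas phase, each side as the set optimised it, each molecule on its own. The set assigned the saddle point to this reaction with a trained classifier and reports no path followed from it at a DFT level. Bond orders (Wiberg, IAO basis) and IAO charges are ours, at B3LYP-D3(BJ)/def2-SVP on the set's geometries.

A: The optimised saddle point has C1-O3 at 1.61 Å and C7-C1 at 1.89 Å and C9-O3 at 2.01 Å at the transition state.

B: How does the new bond compare?

A: The forecast of 2.05 Å for C1-O3 came out 0.44 Å too long. For the carbon-carbon bond that breaks: the forecast of 2.00 Å for C7-C1 came out 0.11 Å too long, which counts as a hit.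

B: Lengths are one thing. How far has each bond come in bond order?

A: On the hydroperoxy oxygen's two bonds: C9-O3 has made 67% of its change in bond order, and C1-O3 has made 64% of its change in bond order. The third bond in the ring shows a C7-C1 bond order of 0.50.

B: Which settles the comparison between acyl cleavage and acyl capture?

A: The forecast that C7-C1 would be further along than C1-O3 at the transition state does not hold: at the transition state, C1-O3 is further along than C7-C1; by the shares of their change, 64% for C1-O3 and 46% for C7-C1.

B: And C7-C9?

A: The calculation finds a C7-C9 bond order of 1.26. Over the whole ring, on average the three forming and breaking bonds stand at 59% of their change in bond order, and the saddle point is central.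

B: Now the height. What does this four-membered ring cost?

A: The computed result is a barrier of 64.2 kcal/mol above the reactant. Against that number, the blind forecast of 78.0 kcal/mol for the barrier came out 13.8 kcal/mol too high.

B: How do the two sides compare?

A: Between the reactant and the two products lies a reaction energy of 16.8 kcal/mol.

B: And the way back?

A: The back reaction faces a reverse barrier of 47.4 kcal/mol above the separate products.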